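`[CH:2]#[N+:5][O-:4].C/[N:9]=[CH:7]/CC(F)(F)F>>C[N:9]1[CH:2]=[N:5][O:4][C@@H:7]1CC(F)(F)F`

`C[C:2]#[N+:5][O-:4].C/[N:9]=[CH:7]/CC(F)(F)F>>C[C:2]1=[N:5][O:4][C@@H:7](CC(F)(F)F)[N:9]1C`

As drawn, from left to right, either reaction is a 1,3-dipolar cycloaddition of a nitrile oxide to an imine.

The single change between the two structures is the group on C2: a hydrogen atom in the hydrogen member, a methyl group in the methyl member. C2 is the carbon end of the nitrile oxide. It is triply bonded to N5, which carries the formal positive charge, and N5 is singly bonded to O4, which carries the formal negative charge. The partner is the same imine in each member: N9 bears a methyl group and is doubly bonded to C7, and C7 bears a hydrogen atom and a methylene group that ends in a trifluoromethyl group. Two bonds form, C2-N9 and O4-C7, and no bond breaks as drawn. N9-C7 drops to a single bond, and C2-N5, triple in the reactant, is double in the product. The varied group stands directly on C2, an atom that gains a bond. Each product is a neutral five-membered ring, joined through C2, N5, O4, C7 and N9 in that order. C7 is a stereocentre in the ring, and its side chain and the methyl group on N9 are carried over unchanged.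

Either member's barrier starts from the separated molecules; no lower barrier is named where the two lie within 1.0 kcal/mol; the kind of energy and the level stay the same throughout: electronic energy, at B3LYP-D3(BJ)/def2-SVP; no structure is optimised anew in the solvent model: the geometries are the gas-phase ones. For the hydrogen member the barrier in the gas phase is 9.0 kcal/mol, for the methyl member it is 7.4 kcal/mol; between the two lies a gap of 1.6 kcal/mol, the methyl member being the lower. In a conductor-like polarizable continuum model of toluene the calculation gives 9.9 kcal/mol for the hydrogen member and 8.5 kcal/mol for the methyl member; between the two lies a gap of 1.4 kcal/mol, the methyl member being the lower. The barriers move by +0.9 kcal/mol for the hydrogen member and by +1.1 kcal/mol for the methyl member between the gas phase and the conductor-like model of toluene; the methyl member's barrier less the hydrogen member's makes a gap of -1.6 kcal/mol before the change and of -1.4 kcal/mol after, a move of 0.2 kcal/mol. For the 69 pairs counted in this class, which 60 reactions make up, a barrier's move has a median size of 1.3 kcal/mol, a gap's move one of 0.2 kcal/mol, and eight of ten gaps move by no more than 0.9 kcal/mol; among the 58 pairs with a called gap in the gas phase the order is the same in the conductor-like model of toluene for 54, the other way round for none and too close to call for 4; this pair is among those counted. For a further pair of this class, what the gap is in the gas phase serves as the estimate in the conductor-like model of toluene, and eight of ten stay within 0.9 kcal/mol of that; a barrier by itself moves by 1.3 kcal/mol in the median, at least twice as far as a gap (0.2 kcal/mol); what is counted is what the change of medium does to a pair's gap, not the error of the continuum model. Here the gap moves by 0.2 kcal/mol, which is within the allowance of 0.9 kcal/mol; the methyl member has the lower barrier in the gas phase and in the conductor-like model of toluene alike: the order holds.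

How often such an estimate holds was counted on some computed cases of the class; for further cases it may hold less often.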